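`NC(=O)[C@H:4]1[CH:9]=[CH:1][CH2:8]1`

Look at what sits on the ring carbons, one by one. C4 carries an amide group, whose nitrogen bears two hydrogens, and one hydrogen of its own. Its neighbour C8 is a methylene carbon with two hydrogens and no other group. The remaining pair, C9 and C1, carry one hydrogen each and share a double bond. Here is the whole step as drawn, with those atoms labelled: `NC(=O)[C@H:4]1[CH:9]=[CH:1][CH2:8]1>>NC(=O)/[CH:4]=[CH:9]\[CH:1]=[CH2:8]`. The step drawn here, read from left to right, is an electrocyclic ring opening of a cyclobutene.

What exactly is the reactant? It is a ring of four carbons with one double bond, and the amide group is its single substituent. The amide carbon is bonded to C4 and stands outside the ring. As drawn, C4 is a stereocentre, and you can count its four different neighbours: the amide carbon, C9, C8 and its hydrogen.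

Which bonds change? There are four, and you can read them all around the ring. C4-C8, the ring bond across from C9-C1, breaks. C4-C9 rises to a double bond. C1-C8 rises to a double bond. C9-C1 drops to a single bond. The amide group keeps all its bonds, and every hydrogen stays on its carbon.

What do you have at the end? You have an open chain, and what is new in it is the pair of double bonds, C4-C9 and C1-C8, joined through C9-C1. C4 now bears the amide group, one hydrogen and a double bond to C9, and C8 is a methylene end. The C4-C9 double bond is drawn cis, with the amide group and C1 on the same side.

Electronic energies in the gas phase, barriers from the reactant at its lowest located minimum; both levels on geometries from B3LYP-D3(BJ)/def2-SVP. At B3LYP/def2-SVP this step's barrier is 34.6 kcal/mol, at B3LYP-D3(BJ)/def2-SVP 33.8 kcal/mol: a move by -0.8 kcal/mol. The 208 steps of its class computed alike show -0.7 kcal/mol in the median for that change, eight of ten between -1.0 kcal/mol and +0.1 kcal/mol: this step lies inside that span. A next step of this class computed alike: its barrier at B3LYP/def2-SVP plus the class's median, give or take 0.8 kcal/mol, is what to expect at B3LYP-D3(BJ)/def2-SVP: it held in eight of ten or more of these steps. This step's own sum, 33.9 kcal/mol, misses its barrier at B3LYP-D3(BJ)/def2-SVP by 0.1 kcal/mol: within the allowance.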